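Start from the drawings. Partner A is `[CH:8]#[N+:5][O-:4]`, which bears O4, N5 and C8, and partner B is `[CH2:1]=[C:9](C)C`, which bears C1 and C9. In partner A the chain runs from the hydrogen-bearing carbon C8 through N5, drawn with a positive formal charge, to O4, drawn with a negative one. In partner B, C9 carries two methyl groups and C1 is a plain methylene end. The product `C[C:9]1(C)[CH:8]=[N:5][O:4][CH2:1]1` is a five-membered ring as drawn. To get there, C8-C9 forms and O4-C1 forms. The triple bond C8-N5 drops to a double bond. The double bond C9-C1 drops to a single bond. So the dipole carbon ends up on the dimethyl carbon and the oxygen on the methylene carbon.

What would one expect from the structures alone? The forecaster reasoned that the two methyl groups should make the alkene a better donor toward the dipole carbon, but that they should also get in the way of C8 approaching C9. Counting from the complex of the two partners, it reasoned that the climb should resemble that of other additions of this dipole type to simple alkenes. The forecaster thought the carbon-carbon interaction would be the stronger of the two, so the carbon-carbon bond was expected to be further along and the oxygen end was expected to stay at a greater distance. The forecaster argued that the methyl groups should stretch the forming carbon-carbon contact somewhat.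

Now the saddle point, where the reacting atoms form a ring of five atoms. The optimised structure has 2.19 Å for C8-C9 and 2.36 Å for O4-C1 at the transition state. For the carbon-carbon distance, the forecast of 2.25 Å for C8-C9 was 0.06 Å too long, which counts as a hit. The forecast of 2.45 Å for O4-C1 was 0.09 Å too long, which counts as a hit. A note on definitions for later: charges are IAO charges and bond orders are Wiberg bond orders in the IAO basis, at B3LYP-D3(BJ)/def2-SVP. How far has each new bond come? C8-C9 stands at 31% of its change in bond order at the transition state, and O4-C1 stands at 25% of its change in bond order. On the question of which bond is further, the blind forecast that C8-C9 would be further along than O4-C1 at the transition state has the numbers leaning in its favour: they put C8-C9 ahead, though not by enough on every measure for a firm call. Along the reaction coordinate, the transition state is early, and the path has a single stage.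

What does it cost to bend each partner into shape? Convention to remember: unless something else is named, an energy here is an electronic energy at ωB97M-V/def2-TZVP on geometries from B3LYP-D3(BJ)/def2-SVP in the gas phase, and a barrier is counted from the complex of the two partners. In the calculation, the electronic distortion energy of partner A at B3LYP-D3(BJ)/def2-SVP in the gas phase, 19.8 kcal/mol, is larger than that of partner B, 6.8 kcal/mol. Against that stands an electronic interaction energy of -12.4 kcal/mol between the two distorted partners at the transition state at B3LYP-D3(BJ)/def2-SVP in the gas phase.

How high is the climb? The computed profile shows a barrier in electronic energy above the complex of the two partners at ωB97M-V/def2-TZVP//B3LYP-D3(BJ)/def2-SVP in the gas phase that comes to 20.2 kcal/mol. The step ends with a -44.6 kcal/mol reaction energy in electronic energy between the minima at the two ends of the path at ωB97M-V/def2-TZVP//B3LYP-D3(BJ)/def2-SVP in the gas phase. Concerning the height, the blind forecast of 12.0 kcal/mol for the barrier in electronic energy above the complex of the two partners at ωB97M-V/def2-TZVP//B3LYP-D3(BJ)/def2-SVP in the gas phase was 8.2 kcal/mol too low.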